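How close did a forecast made from the structures alone come to the calculated step?

The forecaster could see the structures, the bonds that change, the level and the medium, and it could see no number of the calculation. The drawing in front of it was this: `O=C1CC[CH:5]=[C:1]1Br.Fc1cc(F)cc([C:9](=[O:2])[O:7][OH:8])c1>>O=C1CC[C@H:5]2[C@:1]1(Br)[O:8]2.Fc1cc(F)cc([C:9]([OH:2])=[O:7])c1`. The step drawn here, read from left to right, is an epoxidation of an alkene by a peracid (the Prilezhaev reaction). To keep the two molecules apart, partner A is `O=C1CC[CH:5]=[C:1]1Br`, which bears C1 and C5, and partner B is `[O:2]=[C:9]([O:7][OH:8])c1cc(F)cc(F)c1`, which bears O2, H8, O7, O8 and C9.

Read the drawing slowly. Partner A is a five-membered ring with a carbonyl group and a bromine. The bromine stands on C1, next to the carbonyl carbon, and C1 is double-bonded to C5. Partner B carries two fluorines on a benzene ring and a peroxy acid group. In that group C9 bears O2 and O7, O7 is joined to O8, and O8 holds H8. The drawn change is then plain: C5-O8 and C1-O8 form, O8-O7 breaks, O8-H8 breaks and H8-O2 forms. C1-C5 drops to a single bond, O7-C9 rises to a double bond and C9-O2 drops to a single bond.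

Now the reasoning. The forecaster reasoned that the peracid should act as an electrophile on the alkene. The forecaster reasoned that the carbonyl and the bromine should deplete the alkene, so that it should resist the oxygen transfer. The forecaster argued that the two fluorines should make the peracid a better electrophile, but that this should fall short of offsetting that deactivation. The forecaster concluded that the barrier from the complex should stand well above that of a plain alkene. The forecaster expected O8 to bind ahead at C5 and to lag at C1, the carbon with the bromine. The forecaster expected O8-O7 to be considerably stretched and to stay unbroken. The forecaster judged that the bond changes should be only mildly uneven, and it concluded that the transition state should be central.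

Turn to the calculation. Here the level is ωB97X-D/def2-SVP//B3LYP-D3(BJ)/def2-SVP in the gas phase, energies are told in electronic energy and a barrier is measured from the complex of the two partners, save where something else is named. Pulling the two partners into shape has its price, and the electronic distortion energy of partner B at B3LYP-D3(BJ)/def2-SVP in the gas phase, 25.9 kcal/mol, is larger than that of partner A, 3.6 kcal/mol. Against that price stands an electronic interaction energy of -16.6 kcal/mol between the two distorted partners at the transition state at B3LYP-D3(BJ)/def2-SVP in the gas phase. The 3.6 kcal/mol of electronic energy to distort partner A, the 25.9 kcal/mol of electronic energy to distort partner B and the electronic interaction energy of -16.6 kcal/mol between them add up to the barrier of 12.9 kcal/mol in electronic energy above the separated molecules at B3LYP-D3(BJ)/def2-SVP in the gas phase. The step as a whole carries a barrier of 34.3 kcal/mol at ωB97X-D/def2-SVP//B3LYP-D3(BJ)/def2-SVP in the gas phase, in electronic energy, above the complex of the two partners. The blind forecast of 24.0 kcal/mol for the barrier in electronic energy above the complex of the two partners at ωB97X-D/def2-SVP//B3LYP-D3(BJ)/def2-SVP in the gas phase came out 10.3 kcal/mol too low. The whole path comes with a reaction energy of -51.3 kcal/mol at ωB97X-D/def2-SVP//B3LYP-D3(BJ)/def2-SVP in the gas phase, in electronic energy, between the minima at the two ends of the path.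

What does the saddle point look like? It has a single imaginary frequency of 506i cm-1. C5-O8 makes up 48% of the stretching of the several forming and breaking bonds in the imaginary mode, and O8-O7 makes up 31% of the stretching of the several forming and breaking bonds in the imaginary mode. The two new carbon-oxygen bonds finish as C5-O8 at 1.45 Å at the product end of the path and C1-O8 at 1.42 Å. Back along the path, the same two bonds show C5-O8 at 1.88 Å at the transition state and C1-O8 at 2.26 Å. The forecast of 2.15 Å for C1-O8 came out 0.11 Å too short, which counts as a hit. The bond that breaks starts from O8-O7 at 1.43 Å at the reactant end of the path and reaches O8-O7 at 1.82 Å at the transition state. The forecast of 1.88 Å for O8-O7 came out 0.06 Å too long, which counts as a hit. For the hydrogen, H8-O2 at the transition state, 1.63 Å, is longer than O8-H8, 1.02 Å.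

How far has each bond come? By bond order is meant the Wiberg bond order in the IAO basis, by charge the IAO charge, at B3LYP-D3(BJ)/def2-SVP. On the carbon side, the bond order of C1-O8 at the transition state, 0.21, is smaller than that of C5-O8, 0.41. On the oxygen side, the bond order of O8-H8 at the transition state, 0.70, is larger than that of O8-O7, 0.51. Between the partners, partner A has given up 0.29 e of charge at the transition state, and partner B has taken up 0.29 e of charge at the transition state. The atom O7 goes from -0.16 e on O7 at the reactant end of the path to -0.33 e on O7 at the transition state. Bond by bond, C5-O8 has covered 46% of the way to its product bond order, while C1-O8 has covered 23% of the way to its product bond order. O8-O7 has covered 48% of the way to its product bond order, and O8-H8 has covered 10% of the way to its product bond order. Along the path the bonds change in one stage. The last question is the look of the saddle point as a whole. On average the several forming and breaking bonds stand at 28% of their change in bond order at the transition state. The blind forecast that the transition state would be central does not hold: the transition state is early.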